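Bonds first, then, for the step on your desk: `[CoH:1]<-1(<-[C-]#[O+])(<-[C-:2]#[O+])(<-[CH:5](CNc2nc(N)c(C(c3ccc(cc3)OC)=O)s2)=[CH2:3]1)<-[C-]#[O+]>>[Co:1](<-[C-:2]#[O+])(<-[C-]#[O+])(<-[C-]#[O+])[C@H:5](CNc1nc(c(s1)C(=O)c1ccc(cc1)OC)N)[CH3:3]`. C3-H1 forms, and Co1-H1 and Co1-C3 pass into an agostic contact. The step is a hydride shift from cobalt to the end carbon of a bound alkene. Now read the metal at the outset. In the starting complex Co1 carries three carbon monoxide ligands. Beside them sit H1 and the alkene, held side-on through C3 and C5. C3 is the end carbon of that alkene, and C5 is the inner one, which carries the side chain. That chain ends in an aminothiazole with a methoxybenzoyl group on the ring, and this whole part of the molecule stays the same from start to end. In the end form, Co1 is bonded to C5 as an alkyl group, C3 has become a methyl group, and the carbonyl ligands are all still on the metal. The atom that travels is H1, and C3 and C5 follow it as the alkene turns into that alkyl group.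

A neural network potential named OrbMol v2 produced energies and geometries; OrbMol v2 imitates ωB97M-V/def2-TZVPD, and a small network taught at this level on similar steps corrected energies and geometries alike. The drawing leaves some questions open. How does the alkene lie against H1 when the step begins? Where does the carbonyl carbon C2 stand relative to H1 as the step runs? Does the metal keep any hold on H1 and C3 once the methyl group exists?

At the start the alkene lies across the line from Co1 to H1, so its turn is part of the climb. At the start C2 stands opposite H1 on Co1, and at the end it stands beside H1. At the end H1 and C3 are held by Co1 in an agostic contact, which the drawing does not show.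

Take the moving atoms first. Co1-H1 runs from 1.47 Å through 1.50 Å at the top to 1.76 Å, and Co1-C3 moves from 2.07 Å through 2.12 Å at the top to 2.21 Å. C3-H1 moves from 1.65 Å at the top to 1.16 Å at the finish. Then the carbon frame: C5-C3 is 1.40 Å at the top, against 1.39 Å at the outset and 1.50 Å at the finish, while at the top Co1-C5 is 2.07 Å, at the finish 1.96 Å. For the carbonyl, Co1-C2 is 1.84 Å at the outset, 1.79 Å at the top and 1.79 Å at the finish. Two angles complete the picture of the top. The angle C5-Co1-H1 is 88° at the top, and the angle Co1-H1-C3 is 85° at the top.

Now the energies. Gas-phase electronic energy is meant, counted from the starting form. This step carries an activation barrier of 9.2 kcal/mol. The barrier rests on one initial conformer. The end lies at 0.0 kcal/mol against the start, which counts as level. Electronic energies contain no zero-point energy, and a hydrogen moves in this step. All three points were treated as singlets. One arrangement of the ligands was computed. No other reactive group of the molecule was examined. Only this step of the cycle was computed. The calculation did not choose which carbon ends on cobalt; the drawing set it.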